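`COC(=O)[C:1]1=[C:5](C(=O)C(F)(F)F)[C@@H:2]2O[C@H:8]1[CH:4]=[CH:3]2`

Let us start with what is on the board. C1 carries the ester group, and C5, its partner across the ring double bond, carries the trifluoroacetyl group. C5 is joined to the bridgehead C2 and C1 to the bridgehead C8. One oxygen links the two bridgeheads, and on the other side C3 and C4, joined by a double bond, span them. We write the step across the board: `COC(=O)[C:1]1=[C:5](C(=O)C(F)(F)F)[C@@H:2]2O[C@H:8]1[CH:4]=[CH:3]2>>COC(=O)[c:1]1[c:5](C(=O)C(F)(F)F)[cH:2]o[cH:8]1.[CH:3]#[CH:4]`. The step drawn here, read from left to right, is a retro-Diels-Alder loss of an alkyne from a 7-oxanorbornadiene to a furan. C2-C3 and C8-C4 break, C3 and C4 leave as the alkyne, and the ring of C1, C5, C2, the oxygen and C8 stays behind as the furan.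

From the structures alone, what should we expect? The forecaster reasoned that the furan should release energy as the bicyclic frame opens. It thought that the departing alkyne should give part of that back as a small, high-energy molecule. It expected the ester and trifluoroacetyl groups to reduce the stabilization of the furan. The forecaster concluded that the reaction energy should lie slightly downhill. It pictured both breaking bonds stretching in one concerted event. It reasoned that the bridging oxygen and the two withdrawing groups should ease the climb. The forecaster expected a barrier typical of a furan adduct.

Now we need a number, and a convention for it: unless something else is named, an energy here is an electronic energy at ωB97M-V/def2-TZVP on geometries from B3LYP-D3(BJ)/def2-SVP in the gas phase, and a barrier is counted from the reactant at its lowest located minimum. For the climb to the saddle point, the calculation gives a barrier in electronic energy above the reactant at its lowest located minimum at ωB97M-V/def2-TZVP//B3LYP-D3(BJ)/def2-SVP in the gas phase that comes to 40.5 kcal/mol. The blind forecast of 33.0 kcal/mol for the barrier in electronic energy above the reactant at its lowest located minimum at ωB97M-V/def2-TZVP//B3LYP-D3(BJ)/def2-SVP in the gas phase was 7.5 kcal/mol too low.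

Next we walk along the levels. With the saddle point and the minima on both sides kept as optimised at B3LYP-D3(BJ)/def2-SVP, the barrier in electronic energy above the reactant at its lowest located minimum in the gas phase comes to 36.0 kcal/mol at B3LYP-D3(BJ)/def2-SVP, 34.7 kcal/mol at B3LYP-D3(BJ)/def2-TZVP, 37.0 kcal/mol at M06-2X/6-311+G(d,p), 41.9 kcal/mol at ωB97X-D/6-311+G(d,p) and 40.5 kcal/mol at ωB97M-V/def2-TZVP. Let us take the shifts one at a time. In electronic energy in the gas phase, the change from B3LYP-D3(BJ)/def2-SVP to B3LYP-D3(BJ)/def2-TZVP//B3LYP-D3(BJ)/def2-SVP lowers the barrier, counted from the reactant at its lowest located minimum, by 1.3 kcal/mol. Moving on to the second comparison, in electronic energy in the gas phase, the change from B3LYP-D3(BJ)/def2-SVP to M06-2X/6-311+G(d,p)//B3LYP-D3(BJ)/def2-SVP moves the barrier, counted from the reactant at its lowest located minimum, by 1.0 kcal/mol, which counts as about the same. Then, for the third, in electronic energy in the gas phase, the change from B3LYP-D3(BJ)/def2-SVP to ωB97X-D/6-311+G(d,p)//B3LYP-D3(BJ)/def2-SVP raises the barrier, counted from the reactant at its lowest located minimum, by 5.9 kcal/mol.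

Where does the step lead? The path ends with a reaction energy of 11.7 kcal/mol in electronic energy between the minima at the two ends of the path at ωB97M-V/def2-TZVP//B3LYP-D3(BJ)/def2-SVP in the gas phase. We also have a reaction energy of 9.5 kcal/mol in electronic energy between the minima at the two ends of the path at B3LYP-D3(BJ)/def2-SVP in the gas phase. The step further carries a reaction energy of 15.7 kcal/mol in electronic energy between the separate, relaxed molecules of the two sides at ωB97M-V/def2-TZVP//B3LYP-D3(BJ)/def2-SVP in the gas phase. The blind forecast of -4.0 kcal/mol for the reaction energy in electronic energy between the separate, relaxed molecules of the two sides at ωB97M-V/def2-TZVP//B3LYP-D3(BJ)/def2-SVP in the gas phase was 19.7 kcal/mol too low.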